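Which bonds are new and which are gone, and between which labelled atoms, in the step `N#C/[CH:1]=[CH:7]\[CH:2]=[CH2:8].C[C:6]#[C:5]C#N>>C[C:6]1=[C:5](C#N)[CH2:8][CH:2]=[CH:7][C@@H:1]1C#N`?

A cyano group and one hydrogen sit on C1, at one end of the diene `N#C/[CH:1]=[CH:7]\[CH:2]=[CH2:8]`, and the other end, C8, is a bare methylene end. The inner carbons C7 and C2 carry one hydrogen each, and the C1-C7 double bond is drawn with the cyano group and C2 cis to each other. In the alkyne `C[C:6]#[C:5]C#N`, a methyl group sits on C6 and another cyano group on C5, with the triple bond between these two carbons. The step drawn here, read from left to right, is a Diels-Alder reaction with an alkyne as the dienophile.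

The product `C[C:6]1=[C:5](C#N)[CH2:8][CH:2]=[CH:7][C@@H:1]1C#N` is a six-membered carbon ring made up of C1, C7, C2, C8, C5 and C6. Two bonds form: C8-C5 joins the methylene end to the cyano-bearing alkyne carbon, and C1-C6 joins the cyano-bearing end of the diene to the methyl-bearing alkyne carbon. The double bonds C1-C7 and C8-C2 are gone, and each drops to a single bond. C2-C7, single in the diene, rises to a double bond. C5-C6, triple in the alkyne, stands as a double bond in the ring. C1 is the stereocentre of the product, drawn as one enantiomer.

A reaction energy is the difference between the separate, relaxed molecules of the two sides; both levels are run on one set of geometries, from B3LYP-D3(BJ)/def2-SVP; the energies are electronic, in the gas phase. At B3LYP/def2-SVP this step's reaction energy is -46.4 kcal/mol; at B3LYP-D3(BJ)/def2-SVP it is -55.1 kcal/mol, a shift of -8.7 kcal/mol. In this class, with 393 steps counted, the median shift is -9.3 kcal/mol, with eight of ten between -11.8 kcal/mol and -7.0 kcal/mol; not among those counted, this step lies inside that span. With a further step of this class in hand, take 9.3 kcal/mol off the value at B3LYP/def2-SVP, and the result estimates that step's reaction energy at B3LYP-D3(BJ)/def2-SVP, with a margin of 2.5 kcal/mol, as far as that span reaches from the median; such a margin covers the move from one level to the other and says nothing of the error left at the second. This step by the rule: -46.4 kcal/mol less 9.3 kcal/mol comes to -55.7 kcal/mol; at B3LYP-D3(BJ)/def2-SVP the calculation gives -55.1 kcal/mol; the difference, 0.6 kcal/mol, is inside the margin; taken over unchanged, the value at B3LYP/def2-SVP would lie 8.7 kcal/mol from the one at B3LYP-D3(BJ)/def2-SVP.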